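Start with what is drawn. The azide `C[Si](C)(C)C[N:5]=[N+:7]=[N-:1]` carries its three nitrogens in a row, N5, N7 and N1, and N5 is attached to a methylene group that in turn bears a trimethylsilyl group. N1 is the free end of the chain. The partner `[CH:3]1=[CH:6]C1` is a three-membered carbon ring whose double bond joins C6 and C3, each of them carrying one hydrogen and nothing else. In the product `C[Si](C)(C)C[N:5]1[N:7]=[N:1][C@H:3]2C[C@H:6]21` N5-C6 forms and N1-C3 forms, so a five-membered ring of three nitrogens and two carbons is fused onto the three-membered ring.

From the structures one would expect both new bonds to close in one step. The forecaster reasoned that the double bond squeezed into the small ring should be an unusually willing partner for the azide. It reasoned that turning C6 and C3 into saturated carbons should release energy stored in that ring, and that this should pull the barrier down from what a plain alkene would need. The forecaster thought the silylmethyl group on N5 would help only slightly. For the reaction energy it expected a strong release from two new single bonds plus the relief of the small ring, but it expected the fused product to keep some of that burden.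

To put numbers on this a convention is needed: the level is ωB97M-V/def2-TZVP//B3LYP-D3(BJ)/def2-SVP in the gas phase and the energies are given in electronic energy, unless something else is named; a barrier is counted from the separated molecules. For the climb to the saddle point, where the reacting atoms form a ring of five, the calculation finds a 12.4 kcal/mol barrier in electronic energy above the separated molecules at ωB97M-V/def2-TZVP//B3LYP-D3(BJ)/def2-SVP in the gas phase. On the height of that climb, the blind forecast of 11.0 kcal/mol for the barrier in electronic energy above the separated molecules at ωB97M-V/def2-TZVP//B3LYP-D3(BJ)/def2-SVP in the gas phase came out 1.4 kcal/mol too low, which counts as a hit. The product side comes out as a -58.4 kcal/mol reaction energy in electronic energy between the separate, relaxed molecules of the two sides at ωB97M-V/def2-TZVP//B3LYP-D3(BJ)/def2-SVP in the gas phase. The blind forecast of -52.0 kcal/mol for the reaction energy in electronic energy between the separate, relaxed molecules of the two sides at ωB97M-V/def2-TZVP//B3LYP-D3(BJ)/def2-SVP in the gas phase came out 6.4 kcal/mol too high.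

The same saddle point can be quoted in other kinds of energy. With vibrations included at their ground level, going from electronic energy to electronic energy with zero-point energy at B3LYP-D3(BJ)/def2-SVP in the gas phase moves the barrier, counted from the separated molecules, by 1.0 kcal/mol, which counts as about the same. One step on, going from electronic energy to enthalpy at B3LYP-D3(BJ)/def2-SVP in the gas phase moves the barrier, counted from the separated molecules, by 0.4 kcal/mol, which counts as about the same. The free energy is a different matter: going from electronic energy to free energy (harmonic, 1 atm) at B3LYP-D3(BJ)/def2-SVP in the gas phase raises the barrier, counted from the separated molecules, by 12.4 kcal/mol. That gives a 24.7 kcal/mol barrier in free energy (harmonic, 1 atm) above the separated molecules at ωB97M-V/def2-TZVP//B3LYP-D3(BJ)/def2-SVP in the gas phase. The treatment of low modes after Grimme lets each vibration's entropy lie between that of a harmonic oscillator and that of a free rotor, closer to the rotor the softer the vibration is, while zero-point energy and enthalpy stay harmonic. Treated in this way the step has a 25.4 kcal/mol barrier in free energy (low modes after Grimme, 1 atm) above the separated molecules at ωB97M-V/def2-TZVP//B3LYP-D3(BJ)/def2-SVP in the gas phase. Changing the standard state as well leads to a 23.5 kcal/mol barrier in free energy (low modes after Grimme, 1 M) above the separated molecules at ωB97M-V/def2-TZVP//B3LYP-D3(BJ)/def2-SVP in the gas phase.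

Last comes the choice of method on fixed geometries: the barrier in electronic energy above the separated molecules in the gas phase, always with the saddle point and the minima on both sides as optimised at B3LYP-D3(BJ)/def2-SVP, comes to 7.6 kcal/mol at B3LYP-D3(BJ)/def2-SVP, 10.6 kcal/mol at M06-2X/6-31G(d), 9.9 kcal/mol at PBE0-D3(BJ)/def2-TZVP, 11.1 kcal/mol at ωB97X-D/def2-SVP and 12.4 kcal/mol at ωB97M-V/def2-TZVP.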